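The bonds that have to break in `[H]/N=[C:3]1/[O:2][CH2:1][CH2:8]1>>[CH2:1]=[CH2:8].N=[C:3]=[O:2]` are C8-C3 and C1-O2. Sorted by what happens to the bonds, this step stands with steps that start from one molecule, from two public data sets, recomputed alike, in which likewise a carbon-carbon bond breaks, a carbon-oxygen bond breaks, a carbon-carbon single bond becomes a double bond and a carbon-oxygen single bond becomes a double bond. Of a structure only the changing bonds, and which of them have an atom in common, decide on membership; 9 non-hydrogen atoms is the largest member's size. The reactant `[H]/N=[C:3]1\[CH2:8][CH2:1][O:2]1` is a four-membered ring with one oxygen atom, O2, and three carbon atoms, C1, C3 and C8. Going round the ring, O2 is bonded to C1 and C3, C1 to C8, and C8 to C3. C1 and C8 are methylene carbons, each bearing two hydrogen atoms. C3 carries no hydrogen: its third partner, outside the ring, is a nitrogen atom joined by a double bond, and that nitrogen bears one hydrogen atom. O2 has its two single bonds in the ring and carries no substituent. The molecule is neutral, and no atom bears a formal charge. C8-C3 and C1-O2 share no atom, so the ring opens into two separate molecules, and neither product has a ring. In ethene, `[CH2:1]=[CH2:8]`, C1-C8 rises to a double bond, and each methylene carbon now bears that double bond and its two hydrogen atoms. In isocyanic acid, `N=[C:3]=[O:2]`, C3-O2 rises to a double bond, and C3 now bears two double bonds, one to O2 and one to the nitrogen. On geometries from B3LYP-D3(BJ)/def2-SVP throughout: electronic energies in the gas phase, with barriers from the minimum at the reactant end of the path. This step's barrier reads 54.3 kcal/mol at M06-2X/def2-TZVP and 53.5 kcal/mol at ωB97M-V/def2-TZVP, a move by -0.8 kcal/mol. Eight of ten of the 99 steps of its class computed alike show a move between -1.5 kcal/mol and +0.7 kcal/mol, with a median of -0.9 kcal/mol: this step lies inside that span. A median move of -0.9 kcal/mol is less than the scatter around it: the allowance counts for more than the median; for a next step of this class computed alike, add the class's median to its barrier at M06-2X/def2-TZVP and allow 1.6 kcal/mol either way for the barrier at ωB97M-V/def2-TZVP: of the steps counted, eight of ten or more bear that out. Taken as it is, this step's barrier at M06-2X/def2-TZVP misses the one at ωB97M-V/def2-TZVP by 0.8 kcal/mol; with the median added the sum reads 53.4 kcal/mol and misses by 0.1 kcal/mol: within the allowance. This step is one of the 99 steps counted.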